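`CC[C:3](=[O:1])/[C:4](C(F)F)=[C:6](/C)[O:8][SiH:5](C)C>>CC/[C:3]([O:1][SiH:5](C)C)=[C:4](\C(F)F)[C:6](C)=[O:8]`

`CC[C:3](=[O:1])/[C:4](F)=[C:6](/C)[O:8][SiH:5](C)C>>CC/[C:3]([O:1][SiH:5](C)C)=[C:4](\F)[C:6](C)=[O:8]`

The two reactions drawn here belong to one class: read from left to right, each is a 1,5-shift of a silyl group between the two oxygens of a silyl enol ether of a 1,3-dicarbonyl compound.

One group differs: C4 carries a difluoromethyl group in the difluoromethyl member and a lone fluorine atom in the fluoro member. The rest of the two drawings is identical. Each reactant has a ketone carbon, C3, double-bonded to O1 and bearing an ethyl group. C3 is joined to C4, and C4 is double-bonded to C6. C6 bears a methyl group and O8, and O8 holds the dimethylsilyl group through Si5. In both reactions the O1-Si5 bond forms and the O8-Si5 bond breaks. The silicon keeps its hydrogen and its two methyl groups throughout. As drawn, C3-C4 rises to a double bond, C4-C6 drops to a single bond, C6-O8 rises to a double bond and O1-C3 drops to a single bond. The changed group is attached to C4, an atom with no bond that forms or breaks as drawn. C4 stands in the middle of the chain O1, C3, C4, C6, O8, two bonds from each oxygen. Each product is a silyl enol ether of the other carbonyl: C3 now bears the ethyl group and the silylated O1, is double-bonded to C4, and C6 is a methyl ketone carbon.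

No structure is optimised anew for either level: the geometries are those of B3LYP-D3(BJ)/def2-SVP; both members' barriers are counted from the reactant at its lowest located minimum; two barriers that lie 1.0 kcal/mol or less apart count as too close to call; the numbers compared are electronic energies in the gas phase.

At B3LYP-D3(BJ)/def2-SVP one finds a barrier of 5.7 kcal/mol for the difluoromethyl member and of 9.6 kcal/mol for the fluoro member; between the two lies a gap of 3.9 kcal/mol, the difluoromethyl member being the lower.

The difluoromethyl member comes to a barrier of 6.2 kcal/mol at ωB97M-V/def2-TZVP, the fluoro member to one of 9.8 kcal/mol, a gap of 3.6 kcal/mol with the difluoromethyl member as the lower.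

The change from B3LYP-D3(BJ)/def2-SVP to ωB97M-V/def2-TZVP moves the difluoromethyl member's barrier by +0.5 kcal/mol and the fluoro member's by +0.2 kcal/mol; with its sign, as the fluoro member's barrier less the difluoromethyl member's, the gap reads +3.9 kcal/mol and then +3.6 kcal/mol: a move of 0.3 kcal/mol.

Among 42 counted pairs that 51 reactions of the class form, a single barrier moves by a median of 0.3 kcal/mol, the gap of a pair by a median of 0.3 kcal/mol, signs left aside; eight of ten gaps keep within 0.5 kcal/mol; among the 16 pairs with a called gap at B3LYP-D3(BJ)/def2-SVP the order is the same at ωB97M-V/def2-TZVP for 14, the other way round for none and too close to call for 2; this pair is among those counted.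

Where a further pair of the class comes in, the estimate of the gap at ωB97M-V/def2-TZVP is the gap at B3LYP-D3(BJ)/def2-SVP, to within 0.5 kcal/mol in eight cases of ten; the barriers themselves move no further in this class: 0.3 kcal/mol in the median against 0.3 kcal/mol; how true either level is lies outside these numbers.

Worked on this pair: a move of 0.3 kcal/mol, within the 0.5 kcal/mol that eight of ten keep; and the order stands: the lower barrier is the difluoromethyl member's at B3LYP-D3(BJ)/def2-SVP and at ωB97M-V/def2-TZVP.

How often such an estimate holds was counted on some computed cases of the class; for further cases it may hold less often.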